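We write the step on the board: `c1c(O)c([c:8]c(c1)OC[CH:3]=[CH2:4])-c1nc(c(C#N)c(N)n1)[C@H]1CCCNC1>>c1c(O)c([c:8]2c(c1)OC[C@@H:3]2[CH2:4])-c1nc(c(C#N)c(N)n1)[C@H]1CCCNC1`. On the left, C8 is a ring carbon of the arene, drawn as the radical centre, with no hydrogen on it. One neighbour of C8 carries the pyrimidine ring, and the other carries the ether oxygen. From that oxygen a methylene group links to C3, and C3 is double-bonded to the terminal C4. The phenol hydroxyl group sits on the arene beside the carbon bearing the pyrimidine ring.

What has to change? One bond forms, C3-C8, at the inner carbon of the double bond. C4-C3 turns into a single bond. On the right, C4 is a methylene end outside the new ring, and it carries the radical. In kind, the step is an attack of an aryl radical on an allyl group that closes a five-membered ring.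

Let us look at the double bond in the reactant, which appears as C4-C3 measuring 1.32 Å at the reactant end. How close do C3 and C8 come at the saddle point, and how long is C4-C3 there? The calculation gives C3-C8 measuring 2.26 Å at the transition state, alongside C4-C3 measuring 1.35 Å at the saddle point. Those two bonds then appear as C3-C8 measuring 1.53 Å at the end of the path and C4-C3 measuring 1.49 Å in the path's last minimum.

How high is the climb, and where does the step finish? For the energies, the measure is gas-phase free energy (low modes treated after Grimme, 298 K, 1 atm), from the minimum at the start of the path. Behind coordinates and energies stands OrbMol v2, which is a neural network potential. The step faces a barrier that comes to 4.4 kcal/mol. On the product side we find a reaction energy of -31.0 kcal/mol from start to end of the path. One starting conformer stands behind the barrier. The potential imitates ωB97M-V in def2-TZVPD.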